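`[H]/N=[CH:6]/[NH:1]C=O`

Begin with the ring of four atoms in which the bonds change at the saddle point: C6, N1, H1 and H6. Here is the reaction as drawn, and you read it from left to right: `[H]/N=[CH:6]/[NH:1]C=O>>[H][H].N=[C:6]=[N:1]C=O`. In this step a hydrogen-hydrogen bond forms, a carbon-hydrogen bond breaks, a hydrogen-nitrogen bond breaks and a carbon-nitrogen single bond becomes a double bond; the steps of its class, steps that start from one molecule, taken from two public data sets and computed anew, all share this pattern of bonds between the same elements. Membership goes by the changing bonds and by which of them share an atom, not by what else the molecule bears; the largest member has 8 non-hydrogen atoms.

What do you have on the left? One open-chain molecule with five non-hydrogen atoms: an imine nitrogen, C6, N1, a formyl carbon and its oxygen. What does C6 carry? It bears H6, a single bond to N1 and a double bond to the imine nitrogen, which has a hydrogen of its own. And N1? It bears H1, C6 and the formyl carbon: this is the nitrogen of an amide. You can now see where the two reacting hydrogens stand: H6 on C6, H1 on N1, on the two ends of one single bond. Which bonds must change? C6-H6 breaks and N1-H1 breaks. H6-H1 forms, and C6-N1 rises to a double bond. What do you get on the right? One molecule has become two. H6 and H1 make up a molecule of dihydrogen. In the other product C6 bears two double bonds, to N1 and to the imine nitrogen, and N1 bears C6 and the formyl carbon alone.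

Measured from the minimum at the reactant end of the path, the two barriers share one level, B3LYP-D3(BJ)/def2-SVP, which also gave geometries and harmonic frequencies; the gas counts as ideal, 1 atm, 298.15 K; in this class one molecule passes through the saddle point. Three terms lead from the electronic barrier to the free energy of activation: zero-point energy, thermal enthalpy, and minus the temperature times the entropy, each as a change. A correction of -8.9 kcal/mol leads from this step's barrier of 96.5 kcal/mol in electronic energy to 87.6 kcal/mol in free energy. The entropy term alone comes to -1.0 kcal/mol: a single molecule keeps its translation and nearly all its rotation on the way to the saddle point. Four in five of 50 counted steps of the class show a correction from -8.6 kcal/mol to -6.2 kcal/mol, median -7.0 kcal/mol; this step's correction lies under that range. A margin of 1.6 kcal/mol around the electronic barrier less 7.0 kcal/mol took in at least four in five of these steps: keep it for a further step. Applied here the rule yields 89.5 kcal/mol, the calculation 87.6 kcal/mol; that leaves 1.9 kcal/mol, which is outside the margin.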